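`C[C@H]1[NH:1][C@H:7]1CC=O`

A: Two bonds carry this step. C7-H7 breaks and N1-H7 forms. The starting molecule is `C[C@H]1[NH:1][C@H:7]1CC=O`, a three-membered ring of N1, C7 and the carbon that bears the methyl group. C7 also holds the side chain that ends in the aldehyde group.

B: N1 and C7 are direct neighbours in that ring. Where does H7 travel?

A: From C7 across to N1. At the saddle point the reacting atoms N1, C7 and H7 form a ring of three atoms.

B: And the product as drawn?

A: It is `C[C@H]1[NH2+:1][C-:7]1CC=O`. N1 now holds two hydrogens and a formal positive charge, and C7 has a formal negative charge. The ring atoms and the side chain stay bonded as they were.

B: Then the questions are plain. How high is the barrier, how much energy separates the two ends, and how much does each number move when the level changes?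

A: A convention comes before any energy: unless something else is named, an energy here is an electronic energy at B3LYP-D3(BJ)/def2-SVP in the gas phase, and a barrier is counted from the minimum at the reactant end of the path. The saddle point and the minima on both sides were optimised at that level, and the other levels are single points on those geometries.

B: Start with the geometry's own level.

A: There the calculation gives a barrier of 79.0 kcal/mol in electronic energy above the minimum at the reactant end of the path at B3LYP-D3(BJ)/def2-SVP in the gas phase. Between the ends it gives a reaction energy of 54.8 kcal/mol in electronic energy between the minima at the two ends of the path at B3LYP-D3(BJ)/def2-SVP in the gas phase.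

B: Now the next functional.

A: For the climb the calculation gives a barrier of 80.7 kcal/mol in electronic energy above the minimum at the reactant end of the path at M06-2X/def2-TZVP//B3LYP-D3(BJ)/def2-SVP in the gas phase. As for the shift, going from B3LYP-D3(BJ)/def2-SVP to M06-2X/def2-TZVP//B3LYP-D3(BJ)/def2-SVP, in electronic energy in the gas phase, raises the barrier, counted from the minimum at the reactant end of the path, by 1.7 kcal/mol. For the two ends it gives a reaction energy of 54.4 kcal/mol in electronic energy between the minima at the two ends of the path at M06-2X/def2-TZVP//B3LYP-D3(BJ)/def2-SVP in the gas phase.

B: And the remaining functional?

A: The calculation gives a barrier of 78.0 kcal/mol in electronic energy above the minimum at the reactant end of the path at ωB97M-V/def2-TZVP//B3LYP-D3(BJ)/def2-SVP in the gas phase, and for the two ends a reaction energy of 53.9 kcal/mol in electronic energy between the minima at the two ends of the path at ωB97M-V/def2-TZVP//B3LYP-D3(BJ)/def2-SVP in the gas phase.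

B: What is its shift against the geometry's own level?

A: Going from B3LYP-D3(BJ)/def2-SVP to ωB97M-V/def2-TZVP//B3LYP-D3(BJ)/def2-SVP, in electronic energy in the gas phase, moves the barrier, counted from the minimum at the reactant end of the path, by 1.0 kcal/mol, which counts as about the same.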